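Student: In `C[C:4](=[O:2])[C:1](CO)([OH:6])[CH:3]=O>>C[C:4]([OH:2])([CH:3]=O)[C:1](CO)=[O:6]`, C4-C3 and O2-H6 have to be made and C1-C3 and O6-H6 have to be broken; what barrier goes with that, where does it stand among steps of its kind, and what should I allow for on a next one?

Tutor: A carbon-carbon bond forms, a hydrogen-oxygen bond forms, a carbon-carbon bond breaks, a hydrogen-oxygen bond breaks, a carbon-oxygen single bond becomes a double bond and a carbon-oxygen double bond becomes a single bond: this step and the other members of its class, steps that start from one molecule, taken from two public data sets and computed anew, share this pattern of bonds. Membership goes by the changing bonds and by which of them share an atom, not by what else the molecule bears; the largest member has 10 non-hydrogen atoms. Reactant and product are neutral isomers, each a ketone and an aldehyde in one molecule. The reactant is built round C1, which bears no hydrogen and has four neighbours: the hydroxyl oxygen O6, which carries H6, a hydroxymethyl group, the aldehyde carbon C3 and the ketone carbon C4. C4 bears a methyl group and the double-bonded oxygen O2. C3 bears its own hydrogen and its own double-bonded oxygen. C1-C3 breaks and C4-C3 forms, which hands the aldehyde group from C1 to C4. O6-H6 breaks and O2-H6 forms, which hands H6 from O6 to O2. C1-O6 rises to a double bond and C4-O2 drops to a single bond. In the product, C1 is the ketone carbon, and C4 bears the new hydroxyl group and the aldehyde group. The reacting atoms form a ring of six atoms at the saddle point.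

The geometries come from B3LYP-D3(BJ)/def2-SVP; the barriers, electronic energies in the gas phase, count from the minimum at the reactant end of the path. 39.7 kcal/mol at B3LYP-D3(BJ)/def2-SVP, 41.9 kcal/mol at ωB97M-V/def2-TZVP: this step's barrier moves by +2.2 kcal/mol between the two. Over 178 steps of the class, computed alike, that change has a median of +4.3 kcal/mol; its middle eight tenths run from +1.9 kcal/mol to +7.0 kcal/mol: this step lies inside that span. The barrier at ωB97M-V/def2-TZVP of a next step computed alike is estimated by its barrier at B3LYP-D3(BJ)/def2-SVP with the class's median added, give or take 2.7 kcal/mol: of the steps counted, eight of ten or more bear that out. This step's own two misses: 2.2 kcal/mol with nothing added, 2.1 kcal/mol with the median added (44.0 kcal/mol against 41.9 kcal/mol); the second is within the allowance. This step is one of the 178 steps counted.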